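Notes on this one, reactant end of the path, the minimum where every bond is still as drawn: `C1CC(/[N:8]=[CH:9]/[CH:4]=[CH:1]\[CH3:6])C1`. Walking along the chain from the saturated ring: a ring carbon carries N8, N8 is double-bonded to C9, C9 is singly bonded to C4, C4 is double-bonded to C1, and C1 carries the methyl carbon C6. H6 is one of the three hydrogens on C6. The saturated ring holds four carbons and stays as drawn on both sides of the arrow. The whole step as drawn: `C1CC(/[N:8]=[CH:9]/[CH:4]=[CH:1]\[CH3:6])C1>>C1CC([NH:8]/[CH:9]=[CH:4]\[CH:1]=[CH2:6])C1`.

As drawn, from left to right, this step is a [1,5] sigmatropic shift of hydrogen from a methyl group, cis to the imine carbon and facing the lone pair of nitrogen, to the nitrogen of a 1-azadiene, giving a dienamine.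

Compare the two sides atom by atom. H6 sits on C6 on the left and on N8 on the right, so H6-C6 breaks and H6-N8 forms: one bond of each kind. The double bonds shift along the chain too. C6-C1 rises to a double bond, C1-C4 drops to a single bond, C4-C9 rises to a double bond, and C9-N8 drops to a single bond. On the right C6 is a methylene end with two hydrogens, and N8 carries the former H6, C9 and the ring carbon. C1, C4 and C9 each carry one hydrogen on both sides. H6 travels between the two ends of a chain of five heavy atoms: C6, C1, C4, C9, N8.

Two conventions to keep straight for everything below. What follows is electronic energy at B3LYP-D3(BJ)/def2-SVP in the gas phase, with each barrier counted from the minimum at the reactant end of the path, wherever nothing else is named. Also, the bond orders are of Wiberg's kind, in the IAO basis. Along the path the bonds change in one stage.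

Start with H6 and its two neighbours, C6 and N8. 25% of the way along the stretch of the path in which the bonds change, the electronic energy at B3LYP-D3(BJ)/def2-SVP in the gas phase lies 18.0 kcal/mol above the minimum at the reactant end of the path; H6-N8 measures 1.61 Å (bond order 0.16), H6-C6 measures 1.16 Å (0.75).

Where does the transition state lie? The transition state comes at 43% of the stretch of the path in which the bonds change.

How high does the path reach there? The calculation has a barrier that comes to 26.0 kcal/mol above the minimum at the reactant end of the path, in electronic energy at B3LYP-D3(BJ)/def2-SVP in the gas phase. Beside it stands a barrier that comes to 29.2 kcal/mol above the minimum at the reactant end of the path, in electronic energy at ωB97M-V/def2-TZVP//B3LYP-D3(BJ)/def2-SVP in the gas phase.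

How far has the bond-order change come at that saddle point? The two forming and breaking bonds have made 51% of their change in bond order at the transition state, on average: by that measure (under 40% early, over 60% late) it is central; where it lies on the way, in per cent of the stretch, is another measure.

Now H6-C6 and H6-N8 again. 99% of the way along the stretch of the path in which the bonds change, the electronic energy at B3LYP-D3(BJ)/def2-SVP in the gas phase lies 8.4 kcal/mol above the minimum at the reactant end of the path; H6-N8 measures 1.02 Å (bond order 0.83), H6-C6 measures 1.93 Å (0.05).

From the point at 99% of that stretch the energy has 6.5 kcal/mol yet to fall to the minimum at the product end of the path. For the whole step there is a reaction energy of 1.9 kcal/mol between the minima at the two ends of the path, in electronic energy at B3LYP-D3(BJ)/def2-SVP in the gas phase.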